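Here is the step, `[H]/N=[C:2](\C)[C:4](N)(NC)[C-:7]=[NH2+:9]>>[H]/N=[C:2](C)/[C:7]([NH2:9])=[C:4](/N)NC`, and the bonds to name are C7-C2, which forms, and C4-C2, which breaks. Read the left side with me. C2 carries a methyl group and a doubly bonded nitrogen, and it is bonded to C4. C4 also bears an amino group and a methylamino group. C7 is attached to C4 and has a formal negative charge, and its neighbour N9 has a formal positive charge. What do you see on the right? C2 is now bonded to C7, and N9 is an amino group on C7. So C2 has moved from C4 to the neighbouring carbon. C7-N9 drops to a single bond, C4-C7 rises to a double bond, and the formal charges are gone. At the saddle point, three of the labelled atoms, C2, C4 and C7, form a ring, and C7-N9 lies outside it.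

The saddle point and the minima on both sides were optimised at B3LYP-D3(BJ)/def2-SVP. Every other level you will meet today is a single point on those geometries. How high is the barrier to this move, what is the reaction energy, and how far do these numbers differ from level to level? Unless something else is named, an energy here is an electronic energy at B3LYP-D3(BJ)/def2-SVP in the gas phase, and a barrier is counted from the minimum at the reactant end of the path. Begin at the level of the geometries, where the step faces a 22.2 kcal/mol barrier in electronic energy above the minimum at the reactant end of the path at B3LYP-D3(BJ)/def2-SVP in the gas phase. For the step as a whole, the calculation gives a reaction energy in electronic energy between the minima at the two ends of the path at B3LYP-D3(BJ)/def2-SVP in the gas phase that comes to -39.2 kcal/mol.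

Now for the second level. What do you find there? The step faces a 21.3 kcal/mol barrier in electronic energy above the minimum at the reactant end of the path at B3LYP/def2-SVP//B3LYP-D3(BJ)/def2-SVP in the gas phase. Its two ends are separated by a reaction energy in electronic energy between the minima at the two ends of the path at B3LYP/def2-SVP//B3LYP-D3(BJ)/def2-SVP in the gas phase that comes to -39.8 kcal/mol. How far is that barrier from your starting number? In electronic energy in the gas phase, the change from B3LYP-D3(BJ)/def2-SVP to B3LYP/def2-SVP//B3LYP-D3(BJ)/def2-SVP moves the barrier, counted from the minimum at the reactant end of the path, by 0.9 kcal/mol, which counts as about the same.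

Last comes the third level. What does it make of the same saddle point? You now read a 23.5 kcal/mol barrier in electronic energy above the minimum at the reactant end of the path at M06-2X/def2-TZVP//B3LYP-D3(BJ)/def2-SVP in the gas phase. Beside it stands a reaction energy in electronic energy between the minima at the two ends of the path at M06-2X/def2-TZVP//B3LYP-D3(BJ)/def2-SVP in the gas phase that comes to -37.5 kcal/mol. And the shift against your starting number? In electronic energy in the gas phase, the change from B3LYP-D3(BJ)/def2-SVP to M06-2X/def2-TZVP//B3LYP-D3(BJ)/def2-SVP raises the barrier, counted from the minimum at the reactant end of the path, by 1.3 kcal/mol.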